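The forecaster saw the structures and the bonds that change. It saw no number from the calculation. I begin with what it saw, the step as drawn: `S(N[C@H]1CCN(c2c(cc(cc2)[C@@H](C)[N:2](CCC[CH2:3][Br:4])C(C)C)F)C1=O)(=O)(=O)c1ccc2c(c1)ccc(Cl)c2>>[CH2:3]1[N+:2](CCC1)([C@@H](c1cc(c(cc1)N1C([C@@H](NS(=O)(c2ccc3c(c2)ccc(Cl)c3)=O)CC1)=O)F)C)C(C)C.[Br-:4]`. The change drawn is a displacement of bromide by an amine of the same chain, which closes a ring.

I read the labels. N2 carries an isopropyl group, a benzylic carbon with a methyl group, and a four-carbon chain. C3 is the terminal carbon of that chain, and it bears Br4. N2-C3 forms. C3-Br4 breaks. The reactant is neutral. The product holds a new five-membered ring and a formal positive charge, and bromide stands beside it as the anion.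

Now the forecast. The forecaster reasoned that a neutral molecule was turning into a cation and an anion. It expected the gas phase to give the developing ions no help, and it thought this would raise the barrier. The forecaster reasoned that bromide was a good leaving group and that the weak carbon-bromine bond would help. It argued that the tether should hold the nitrogen close to the carbon. It expected the ring geometry to bend the attack away from linear at some cost. The forecaster judged that the two branched groups on nitrogen would make quaternisation costly. It thought the large polarisable molecule might ease the developing charges. The forecaster expected C3-Br4 to be strongly stretched, because an ion pair in the gas phase would need bromide to depart a long distance. It judged N2-C3 fairly advanced, and it reasoned that the groups on nitrogen would keep that bond somewhat long.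

I turn to the calculation. Both geometries and energies were computed with a neural network potential, OrbMol v2. Counting starts at the starting minimum, in gas-phase electronic energy.

How high is the step? I get a barrier of 25.7 kcal/mol. The blind forecast of 24.0 kcal/mol for the barrier turned out 1.7 kcal/mol too low. Next comes a reaction energy of 6.8 kcal/mol, between the path's two minima, the products staying together as an ion pair. The path began from one starting conformer.

Now the two bonds at the transition state. Bond orders are Wiberg's, taken from GFN2-xTB. The saddle point shows a bond order of 0.34 for N2-C3 at the transition state and a bond order of 0.53 for C3-Br4.

I take the breaking bond now. The reactant has C3-Br4 of length 1.95 Å at the start of the path. The saddle point has a C3-Br4 length of 2.52 Å in the transition structure. The guess of 2.55 Å for C3-Br4 turned out 0.03 Å too long.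

I take the forming bond last. The product has N2-C3 at 1.53 Å in the path's last minimum. The saddle point has N2-C3 of length 2.06 Å at the saddle. The guess of 2.05 Å for N2-C3 came out 0.01 Å too short. The potential mimics ωB97M-V/def2-TZVPD. The reaction energy is uphill only because nothing solvates the ions in the gas phase: in a polar solvent such a ring closure runs downhill, to the ammonium salt.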